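Which bonds have to be made and which broken in `O=[N+]([O-])c1cccc(C[S:1][O:7][CH2:4][C:9]#[CH:6])c1>>O=[N+]([O-])c1cccc(C[S@:1]([CH:6]=[C:9]=[CH2:4])=[O:7])c1`? C6-S1 forms and C4-O7 breaks.

As drawn, from left to right, this step is a [2,3]-sigmatropic rearrangement of a propargylic sulfenate to an allenyl sulfoxide.

Where do these two bonds lie in the reactant? Its sulfur, S1, carries two single bonds, one to a benzylic methylene carbon and one to O7. O7 is bonded to C4, a methylene carbon, and C4 is bonded to C9, one carbon of the alkyne. C6, the other alkyne carbon, is the terminal one and bears one hydrogen. The new bond therefore joins the two ends of the chain S1, O7, C4, C9, C6, and the bond that breaks lies inside that chain.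

What becomes of the remaining bonds of the chain? O7-S1 rises to a double bond. C9-C4 rises to a double bond. C6-C9, a triple bond in the reactant, drops to a double bond. At the saddle point the reacting atoms form a ring of five atoms.

What sits at the reacting atoms and takes no part? C4 keeps two hydrogens, C6 keeps one, and C9 bears none. The benzylic methylene stays on S1, and its benzene ring carries a nitro group meta to that methylene. None of these bonds changes.

What is new in the product? It holds an allene with C9 at its centre, and S1 now bears three groups, O7, the benzyl group and the allenyl carbon C6, with its configuration drawn as defined.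

Gas phase, electronic energies, barriers from the reactant at its lowest located minimum; the geometries come from B3LYP-D3(BJ)/def2-SVP.

-4.7 kcal/mol: by so much this step's barrier moves from B3LYP-D3(BJ)/def2-SVP, 22.0 kcal/mol, to B3LYP-D3(BJ)/def2-TZVP, 17.3 kcal/mol.

Among the 65 steps of its class computed alike the median move is -5.2 kcal/mol; between -6.0 kcal/mol and -4.3 kcal/mol lie eight of ten: this step lies inside that span.

For a next step of this class computed alike: add the class's median to the barrier at B3LYP-D3(BJ)/def2-SVP and allow for 0.9 kcal/mol: in eight of ten or more of these steps the sum lay that near the barrier at B3LYP-D3(BJ)/def2-TZVP.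

For this step the sum is 16.8 kcal/mol and the barrier at B3LYP-D3(BJ)/def2-TZVP 17.3 kcal/mol: 0.5 kcal/mol apart, within the allowance; taken as it is, the barrier at B3LYP-D3(BJ)/def2-SVP misses that at B3LYP-D3(BJ)/def2-TZVP by 4.7 kcal/mol; this step is one of the 65 steps counted.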